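`C[C@H:1]1[CH:6]=[C:7](C=O)[CH2:3][C:2]1=[O:9]>>C/[CH:1]=[CH:6]/[C:7](C=O)=[CH2:3].[C-:2]#[O+:9]`

`COc1ccccc1[C:7]1=[CH:6][C@H:1](C)[C:2](=[O:9])[CH2:3]1>>COc1ccccc1[C:7](/[CH:6]=[CH:1]/C)=[CH2:3].[C-:2]#[O+:9]`

Read from left to right, both reactions drawn here are of one class: each is a cheletropic loss of carbon monoxide from a cyclic ketone to a diene.

The formyl member and the 2-methoxyphenyl member start from one kind of molecule: a five-membered cyclic ketone with one double bond in the ring and a methyl group on a stereocentre. In each, C2 is the carbonyl carbon and carries O9. Its ring neighbours are C1, which bears the methyl group and one hydrogen, and the methylene carbon C3. The ring double bond joins C6 and C7, with C6 bonded to C1 and C7 bonded to C3. In both reactions two bonds break, C1-C2 and C3-C2, and no bond forms between atoms that were unbonded. C1-C6 rises to a double bond, C7-C3 rises to a double bond, C2-O9 rises to a triple bond, and C6-C7 drops to a single bond. The one group that is changed stands on C7: a formyl group in the formyl member, a 2-methoxyphenyl group in the 2-methoxyphenyl member. C7 belongs to neither breaking bond; it is the neighbour of C3, an atom that loses a bond, and both of its ring bonds change order. The methoxy group of the 2-methoxyphenyl member stands further off, on the benzene ring carbon next to the one bonded to C7. The products of each reaction are carbon monoxide, made up of C2 and O9, and an open-chain diene with its double bonds at C1-C6 and C7-C3, carrying the methyl group on C1 and the varied group on C7.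

The kind of energy and the medium stay the same throughout: electronic energy, in the gas phase; the two barriers have the same kind of zero: the reactant at its lowest located minimum; one set of geometries, from B3LYP-D3(BJ)/def2-SVP, serves both levels; no lower barrier is named where the two lie within 1.0 kcal/mol.

At B3LYP/def2-SVP one finds a barrier of 49.8 kcal/mol for the formyl member and of 54.8 kcal/mol for the 2-methoxyphenyl member: the two lie 5.0 kcal/mol apart, and the formyl member has the lower barrier.

For the formyl member the barrier at B3LYP-D3(BJ)/def2-SVP is 49.6 kcal/mol, for the 2-methoxyphenyl member it is 54.1 kcal/mol: the two lie 4.5 kcal/mol apart, and the formyl member has the lower barrier.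

From B3LYP/def2-SVP to B3LYP-D3(BJ)/def2-SVP the formyl member's barrier moves by -0.2 kcal/mol and the 2-methoxyphenyl member's by -0.7 kcal/mol; the gap between the two, counted as the 2-methoxyphenyl member's barrier less the formyl member's, changes from +5.0 kcal/mol to +4.5 kcal/mol, by 0.5 kcal/mol.

Among 320 counted pairs that 264 reactions of the class form, barriers move by 1.0 kcal/mol in the median, gaps by 0.3 kcal/mol, each taken without its sign; in eight of ten pairs the gap moves by 0.6 kcal/mol at most; among the 129 pairs with a called gap at B3LYP/def2-SVP the order is the same at B3LYP-D3(BJ)/def2-SVP for 110, the other way round for none and too close to call for 19; the count takes in this pair too.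

Should a further pair of this class come up, take the gap at B3LYP/def2-SVP as the estimate of the gap at B3LYP-D3(BJ)/def2-SVP, usually to within 0.6 kcal/mol; the barriers themselves move at least twice as far: 1.0 kcal/mol in the median against 0.3 kcal/mol; what is counted is what the change of level does to a pair's gap, not the error of either level.

For this pair the gap's move is 0.5 kcal/mol: within the 0.6 kcal/mol that covers eight cases of ten; and the order stands: the lower barrier is the formyl member's at B3LYP/def2-SVP and at B3LYP-D3(BJ)/def2-SVP.

How often such an estimate holds was counted on some computed cases of the class; for further cases it may hold less often.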